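On seeing `c12n(-c3ccccc3)c(c([c:2](c2cccn1)[O-:4])C)=O.[Br:3][CH2:9]C=C>>c12n(c(=O)c(C)[c:2](c1cccn2)[O:4][CH2:9]C=C)-c1ccccc1.[Br-:3]` the forecaster reasoned that the charge on O4 would spread through the ring into the lactam carbonyl. As drawn, the step is a halide displacement at carbon by an aryloxide. In the drawing, O4 sits on C2 and carries the formal negative charge, while C9 is the methylene carbon of the allyl bromide, bonded to Br3 and to the vinyl group. O4-C9 forms and C9-Br3 breaks.

The forecaster expected the pyridine-type ring to withdraw further density. It reasoned that such an anion would be much less basic than a simple alkoxide. The forecaster pictured O4 attacking C9 from the back side, with bromide leaving in the same event. The new carbon-oxygen bond was expected to be reasonably strong. It reasoned that the anion would lose part of its delocalisation, and that only a moderate driving force would remain. The forecaster concluded that the barrier should exceed that of a localised alkoxide. The allyl group was thought to lower it somewhat, because the adjacent pi system should stabilise the five-coordinate carbon. The primary carbon should also offer easy access. The forecaster inferred one figure for the barrier from these points.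

The forecaster expected C9-Br3 to stretch beyond a normal carbon-bromine bond. It expected O4-C9 to remain longer than in the product. It thought of the nucleophile as weak and of bromide as a good leaving group.

Now the calculation. Energies and structures were computed with the neural network potential OrbMol v2. Gas-phase electronic energy is meant, measured from the complex of both partners, unless noted. The step has a barrier that comes to 16.4 kcal/mol. The blind forecast of 13.0 kcal/mol for the barrier ended up 3.4 kcal/mol too low. The barrier rests on one initial conformer.

The next question concerns the electrons in the bonds around O4 and C9. Wiberg bond orders and charges stem from GFN2-xTB. The computed structure shows O4-C9 with a bond order of 0.32 in the transition state, C9-Br3 with a bond order of 0.42 and C2-O4 with a bond order of 1.32. Between the two reactants, the substrate has given up charge at the transition state, and the allyl bromide has taken up charge at the transition state.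

The lengths remain. The bond to bromine appears in the optimised structures as C9-Br3 measuring 1.97 Å at the path's start and C9-Br3 measuring 2.52 Å at the saddle. The forecast of 2.35 Å for C9-Br3 turned out 0.17 Å too short. The bond to oxygen appears as O4-C9 measuring 1.45 Å at the end of the path and O4-C9 measuring 2.01 Å at the saddle point. The guess of 2.03 Å for O4-C9 lay 0.02 Å too long. The potential imitates ωB97M-V with def2-TZVPD.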